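`O=C(C(F)(F)F)[C:9](C(=O)C(F)(F)F)=[S+:8][O-:4].c1coc([C:2]#[CH:5])n1`

Start at C9. That carbon carries two carbonyl groups, each capped by a trifluoromethyl group, and it is double-bonded to S8. As drawn, S8 carries the positive charge and O4, the oxygen on it, carries the negative charge. C9 holds no hydrogen. On the other partner the triple bond runs between C2 and C5. C2 holds an oxazole ring, attached through the ring carbon that stands between the ring oxygen and the ring nitrogen. C5 is the end of the alkyne, with one hydrogen on it.

The whole step as drawn: `O=C(C(F)(F)F)[C:9](C(=O)C(F)(F)F)=[S+:8][O-:4].c1coc([C:2]#[CH:5])n1>>O=C(C(F)(F)F)[C:9]1(C(=O)C(F)(F)F)[S:8][O:4][CH:5]=[C:2]1c1ncco1`

As drawn, from left to right, this step is a 1,3-dipolar cycloaddition of a sulfine (a thiocarbonyl oxide) to an alkyne.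

Two bonds form, C9-C2 and O4-C5, and the ring closes through them. The product as drawn holds a new five-membered ring with sulfur and oxygen side by side in it and a carbon-carbon double bond in that ring. C9-S8 drops to a single bond. C2-C5 is drawn triple on the left and double on the right, and it ends up as the double bond of the new ring. The oxazole ring stays on C2, and both carbonyl groups stay on C9.

The drawing leaves open how high the climb is and where along the path its top stands. Here the level is B3LYP-D3(BJ)/def2-SVP in the gas phase, energies are told in electronic energy and a barrier is measured from the complex of the two partners, save where something else is named. The bond orders are of Wiberg's kind, in the IAO basis and the charges are IAO charges.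

Where does the transition state lie? The transition state is reached at 39% of the stretch of the path in which the bonds change.

How far have the two forming bonds come at that point? Early or late is judged here by the bond orders: on average the two forming bonds have come 31% of their way at the transition state (early under 40%, late over 60%), which makes it early; the place on the way, in per cent of the stretch, is a second measure.

At the top of the path, look at the gap between C9 and C2 and the gap between O4 and C5. 39% into the stretch of the path in which the bonds change, the electronic energy at B3LYP-D3(BJ)/def2-SVP in the gas phase stands at 19.4 kcal/mol above the complex of the two partners; C9-C2 is 2.34 Å long (bond order 0.27), O4-C5 is 1.97 Å long (0.39).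

How high is that barrier? The calculation puts the climb at a 19.4 kcal/mol barrier above the complex of the two partners, in electronic energy at B3LYP-D3(BJ)/def2-SVP in the gas phase. Beside it, the second method gives a 28.4 kcal/mol barrier above the complex of the two partners, in electronic energy at ωB97M-V/def2-TZVP//B3LYP-D3(BJ)/def2-SVP in the gas phase.

Past the transition state, the same two pairs of atoms are the ones to watch: C9 with C2, O4 with C5. 75% into the stretch of the path in which the bonds change, the electronic energy at B3LYP-D3(BJ)/def2-SVP in the gas phase stands at 9.6 kcal/mol below the complex of the two partners; C9-C2 is 1.98 Å long (bond order 0.73), O4-C5 is 1.49 Å long (0.97).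

At 75% of that stretch the path is not yet at its end: the energy there lies 49.1 kcal/mol above the minimum at the product end of the path. The step carries a reaction energy that comes to -58.7 kcal/mol between the minima at the two ends of the path, in electronic energy at B3LYP-D3(BJ)/def2-SVP in the gas phase. A basis as small as def2-SVP describes oxidised sulfur poorly. This step's reaction energy is better taken from ωB97M-V/def2-TZVP, which on the same geometries gives -51.4 kcal/mol.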